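Starting from `[N-:6]=[N+:3]=[O:9].C[C:8]#[C:4]c1ccc(F)cc1>>C[c:8]1[n:6][n:3][o:9][c:4]1-c1ccc(F)cc1`, the bonds to make are O9-C4 and N6-C8, and none has to be broken outright. The step drawn here, read from left to right, is a 1,3-dipolar cycloaddition of nitrous oxide to an alkyne. On the left, nitrous oxide is a three-atom chain, N6, N3, O9, drawn with two double bonds, a formal negative charge on the end nitrogen N6 and a formal positive charge on the middle nitrogen N3. Its partner is an alkyne with a triple bond between C4 and C8; a methyl group sits on C8 and a para-fluorophenyl ring sits on C4. Neither C4 nor C8 carries a hydrogen. On the right stands one neutral molecule with a five-membered ring of O9, N3, N6, C8 and C4. The new bond O9-C4 joins the oxygen end of the chain to the aryl-bearing carbon, and the new bond N6-C8 joins the nitrogen end to the methyl-bearing carbon. The triple bond between C4 and C8 is gone, and so are the two drawn double bonds of the chain and its formal charges: each of those three atom pairs is now a ring bond. Electronic energies in the gas phase are used throughout; reaction energies are differences between the separate, relaxed molecules of the two sides; one set of geometries, optimised at B3LYP-D3(BJ)/def2-SVP, serves both levels. From B3LYP/def2-SVP to B3LYP-D3(BJ)/def2-SVP this step's reaction energy goes from -38.4 kcal/mol to -43.8 kcal/mol: the reaction energy shifts by -5.4 kcal/mol. Among the 119 steps counted for this class, the same change of level shifts the reaction energy by -4.3 kcal/mol in the median, by -6.0 kcal/mol to -3.9 kcal/mol in eight of ten; among those counted, this step lies inside that span. With a further step of this class in hand, its reaction energy at B3LYP/def2-SVP less 4.3 kcal/mol stands for the one at B3LYP-D3(BJ)/def2-SVP, give or take 1.7 kcal/mol, as far as that span reaches from the median; the margin is on the shift between the two levels alone, not on how accurate either level is. Worked on this step, -38.4 kcal/mol less 4.3 kcal/mol makes -42.7 kcal/mol, where B3LYP-D3(BJ)/def2-SVP gives -43.8 kcal/mol, a gap of 1.1 kcal/mol, inside the margin; if the 4.3 kcal/mol is left out, the gap comes to 5.4 kcal/mol.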